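Notes to self on `C[CH:3]=O.[H]/N=C\[C:6](C)=[CH2:2]>>[H]/N=C\[CH:6](C)[CH2:2][C:3](C)=O`. Start with what is drawn. In `C[CH:3]=O`, C3 is the aldehyde carbon: it carries a methyl group, the carbonyl oxygen and H3. In `[H]/N=C\[C:6](C)=[CH2:2]`, C2 is the terminal methylene end, and its neighbour C6 carries a methyl group and the imine carbon, whose nitrogen holds one hydrogen.

Reading across to `[H]/N=C\[CH:6](C)[CH2:2][C:3](C)=O`: C2-C3 forms, which ties the acetyl carbon to the methylene end. C3-H3 breaks and C6-H3 forms, so the aldehyde hydrogen ends up on the carbon next to the imine. C6-C2 drops to a single bond. The carbonyl and imine double bonds are drawn the same on both sides. In effect the acyl carbon and its hydrogen add across the alkene of the other molecule.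

At the saddle point the reacting atoms C2, C3, H3 and C6 form a ring of four atoms. The saddle point and the minima on both sides were optimised at B3LYP-D3(BJ)/def2-SVP; the other levels are single points on those structures.

Questions to carry forward: how high is the barrier at the level of the geometries, and what does each of the other levels make of it?

Convention before any energy: unless something else is named, an energy here is an electronic energy at B3LYP-D3(BJ)/def2-SVP in the gas phase, and a barrier is counted from the separated molecules.

For the barrier at the three levels: with the saddle point and the minima on both sides kept as optimised at B3LYP-D3(BJ)/def2-SVP, the barrier in electronic energy above the separated molecules in the gas phase comes to 45.5 kcal/mol at B3LYP-D3(BJ)/def2-SVP, 51.2 kcal/mol at B3LYP/def2-SVP and 52.3 kcal/mol at M06-2X/def2-TZVP.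

Now the shifts, one level after the other, starting with the level whose name lacks only the dispersion label. Set against B3LYP-D3(BJ)/def2-SVP, B3LYP/def2-SVP//B3LYP-D3(BJ)/def2-SVP raises the barrier, counted from the separated molecules, by 5.7 kcal/mol, both in electronic energy in the gas phase. Then the remaining level, where both parts of the name are different: set against B3LYP-D3(BJ)/def2-SVP, M06-2X/def2-TZVP//B3LYP-D3(BJ)/def2-SVP raises the barrier, counted from the separated molecules, by 6.8 kcal/mol, both in electronic energy in the gas phase.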